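In `O=[C:4](O)[NH2:2].C/[N:1]=[CH:3]\C>>C[N:1]([C@@H:3](C)[C:4](=O)O)[NH2:2]`, what does it take to form C3-C4 and N1-N2 and to break C4-N2, and how much does the barrier of that step depend on the calculation behind it?

A carbon-carbon bond forms, a nitrogen-nitrogen bond forms, a carbon-nitrogen bond breaks and a carbon-nitrogen double bond becomes a single bond: this step and the other members of its class, steps that start from two molecules, taken from a public data set and computed anew, share this pattern of bonds. Of a structure only the changing bonds, and which of them have an atom in common, decide on membership; 10 non-hydrogen atoms is the largest member's size.

Start with the two molecules. One is carbamic acid: C4 carries a doubly bonded oxygen, a hydroxyl group and the amino group whose nitrogen is N2. The other is an imine: N1 carries a methyl group and is doubly bonded to C3, and C3 carries a methyl group and one hydrogen. C4-N2, the bond that joins the amino group to the acid carbon, breaks. C4 goes over to C3, where the new bond C3-C4 forms, and N2 goes over to N1, where the new bond N1-N2 forms. C3-N1 drops to a single bond. At the saddle point the reacting atoms N1, N2, C4 and C3 form a ring of four atoms. What is new in the product is a carboxylic acid group on C3, now a stereocentre bearing that group, a methyl group, a hydrogen and N1, and an amino group on N1, which also bears its methyl group and C3.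

Both barriers are electronic energies in the gas phase, counted from the separated molecules, on geometries from B3LYP-D3(BJ)/def2-SVP. This step's barrier reads 88.8 kcal/mol at M06-2X/def2-TZVP and 87.1 kcal/mol at ωB97M-V/def2-TZVP, a move by -1.7 kcal/mol. For that change the class's median is -1.7 kcal/mol over 44 steps computed alike; eight of ten lie between -2.5 kcal/mol and -0.9 kcal/mol; this step lies inside that span. For a next step of this class computed alike: add the class's median to the barrier at M06-2X/def2-TZVP and allow for 0.8 kcal/mol: in eight of ten or more of these steps the sum lay that near the barrier at ωB97M-V/def2-TZVP. Taken as it is, this step's barrier at M06-2X/def2-TZVP misses the one at ωB97M-V/def2-TZVP by 1.7 kcal/mol; the class's median added gives a sum of 87.1 kcal/mol, 0.0 kcal/mol away: within the allowance. The 44 steps counted include this step.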